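`C[N-:5][N+:3]#[C:9]c1ccc(F)cc1.C[C:1]#[CH:4]>>C[n:5]1[n:3][c:9](-c2ccc(F)cc2)[c:1](C)[cH:4]1`

`C[N-:5][N+:3]#[C:9]C(F)(F)F.C[C:1]#[CH:4]>>C[n:5]1[n:3][c:9](C(F)(F)F)[c:1](C)[cH:4]1`

Taken from left to right as drawn, the one reaction is a 1,3-dipolar cycloaddition of a nitrile imine to an alkyne and so is the other.

The single change between the two structures is the group on C9: a 4-fluorophenyl ring in the 4-fluorophenyl member, a trifluoromethyl group in the trifluoromethyl member. The left-hand side of each reaction holds two separate molecules. One is the nitrile imine, a chain of C9, N3 and N5, with a methyl group on N5, a formal positive charge on N3 and a formal negative charge on N5; C9-N3 is drawn as a triple bond. The other is the alkyne, with C1-C4 drawn as a triple bond, a methyl group on C1 and a hydrogen on C4. The right-hand side holds one molecule, in which N5, N3, C9, C1 and C4 make a ring of five atoms. Two bonds are there that the left-hand side has not: C9-C1 and N5-C4 form. No bond is gone between any two of these atoms, though both triple bonds are gone as triple bonds and the formal charges on N3 and N5 are gone as well. The changed group sits on C9 on both sides, directly on an atom that gains a new bond.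

Structures are not part of the comparison: reactants and products are those of B3LYP-D3(BJ)/def2-SVP, and so are the harmonic frequencies; two reaction energies within 1.0 kcal/mol of each other are too close to call; otherwise the more negative one is named as the lower; the four reaction energies are computed at B3LYP-D3(BJ)/def2-SVP for the gas phase; for both members the reaction energy is taken between the separate, relaxed molecules of the two sides, right-hand side less left-hand side; the conditions behind a free energy are an ideal gas at 1 atm for each molecule, and 298.15 K; a product that is one molecule has less free motion than the two reactants had, and only the free energy counts that loss of entropy.

In electronic energy the 4-fluorophenyl member shows a reaction energy of -109.4 kcal/mol, the trifluoromethyl member one of -115.2 kcal/mol, so that the trifluoromethyl member lies 5.8 kcal/mol lower.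

In free energy, -89.6 kcal/mol is computed as the reaction energy of the 4-fluorophenyl member, -96.5 kcal/mol as that of the trifluoromethyl member, so that the trifluoromethyl member lies 6.9 kcal/mol lower.

The difference, the trifluoromethyl member's reaction energy less the 4-fluorophenyl member's, is itself a reaction energy: that of a formal exchange, the trifluoromethyl member's reaction run forwards and the 4-fluorophenyl member's run backwards.

The shifts from electronic energy to free energy are +19.8 kcal/mol (the 4-fluorophenyl member) and +18.7 kcal/mol (the trifluoromethyl member); the difference reads -5.8 kcal/mol in electronic energy and -6.9 kcal/mol in free energy and so changes by 1.1 kcal/mol.

In this class, where 114 pairs of 136 reactions are counted, a reaction energy shifts by 19.5 kcal/mol in the median, a difference by 0.4 kcal/mol (sizes only); eight in ten differences change by 1.0 kcal/mol at most; a lower member is named in electronic energy in 87 pairs; in free energy that member stays lower in 83, gives way in 1, and the call is too close in 3; this pair is part of that count.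

On a further pair from this class, take the difference in free energy to be its value in electronic energy: within 1.0 kcal/mol of that value eight times out of ten; in 83 of the 87 ranked pairs the lower member stays the same; one reaction energy alone shifts by 19.5 kcal/mol in the median, at least double the 0.4 kcal/mol of a difference; what is measured is the change of the kind of energy, not the error of the harmonic treatment.

This pair's own difference changes by 1.1 kcal/mol between the two settings, outside the rule's 1.0 kcal/mol; in electronic energy as in free energy, the lower reaction energy belongs to the trifluoromethyl member.

How often such an estimate holds was counted on some computed cases of the class; for further cases it may hold less often.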